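A: Start with the bonds. In `C=[C:3]=[N:7][CH:2]1[CH2:4][CH:6]1[OH:8]` one new bond is needed, C3-O8, which forms. Two are given up: C2-C4 breaks and C6-O8 breaks.

B: C2, C4 and C6 are the three-membered ring of the starting material, and O8 is the hydroxyl oxygen on C6. What becomes of the remaining ring bonds?

A: C6-C4 rises to a double bond and becomes the vinyl end of the product. C2-N7 rises to a double bond as well, and C3-N7 drops to a single bond. The hydroxyl group ends on C3, the central carbon of the cumulated unit, and the product is `C=C/C=N\C(=C)O`.

B: And the saddle point, what does it look like?

A: At the saddle point the reacting atoms form a ring of six atoms. The saddle point and the minima on both sides were optimised at B3LYP-D3(BJ)/def2-SVP, and every other level is a single point on those geometries.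

B: Then the open questions are these. How high is the barrier for this step? By how much does the number differ when another level is put on the same geometries? What does the dispersion term contribute?

A: The convention comes before any number: energies are given in electronic energy at B3LYP-D3(BJ)/def2-SVP in the gas phase, unless something else is named, and a barrier is counted from the minimum at the reactant end of the path.

B: Take the dispersion term, then.

A: The calculation says that at B3LYP-D3(BJ)/def2-SVP, in electronic energy, the D3(BJ) dispersion term moves the barrier, counted from the minimum at the reactant end of the path, by 0.7 kcal/mol, which counts as about the same.

B: Next the two remaining levels.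

A: For the one, set against B3LYP-D3(BJ)/def2-SVP, M06-2X/def2-TZVP//B3LYP-D3(BJ)/def2-SVP raises the barrier, counted from the minimum at the reactant end of the path, by 8.3 kcal/mol, both in electronic energy in the gas phase.

B: And the other?

A: There, set against B3LYP-D3(BJ)/def2-SVP, ωB97M-V/def2-TZVP//B3LYP-D3(BJ)/def2-SVP raises the barrier, counted from the minimum at the reactant end of the path, by 4.8 kcal/mol, both in electronic energy in the gas phase.

B: Now the barriers themselves, in that order of levels.

A: The geometry's own level yields a barrier of 53.8 kcal/mol in electronic energy above the minimum at the reactant end of the path at B3LYP-D3(BJ)/def2-SVP in the gas phase.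

B: With the dispersion term left out?

A: On the same geometries the result is a barrier of 54.5 kcal/mol in electronic energy above the minimum at the reactant end of the path at B3LYP/def2-SVP//B3LYP-D3(BJ)/def2-SVP in the gas phase.

B: Then the third level.

A: On those geometries this step has a barrier of 62.1 kcal/mol in electronic energy above the minimum at the reactant end of the path at M06-2X/def2-TZVP//B3LYP-D3(BJ)/def2-SVP in the gas phase.

B: And the fourth?

A: Here the calculation finds a barrier of 58.6 kcal/mol in electronic energy above the minimum at the reactant end of the path at ωB97M-V/def2-TZVP//B3LYP-D3(BJ)/def2-SVP in the gas phase.

B: What about the energy between the two minima, again level by level?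

A: The geometry's own level has a reaction energy in electronic energy between the minima at the two ends of the path at B3LYP-D3(BJ)/def2-SVP in the gas phase that comes to -17.4 kcal/mol.

B: And the three other levels?

A: In the order used above, the step shows a reaction energy in electronic energy between the minima at the two ends of the path at B3LYP/def2-SVP//B3LYP-D3(BJ)/def2-SVP in the gas phase that comes to -16.9 kcal/mol.

B: Go on.

A: Next comes a reaction energy in electronic energy between the minima at the two ends of the path at M06-2X/def2-TZVP//B3LYP-D3(BJ)/def2-SVP in the gas phase that comes to -11.6 kcal/mol.

B: And the remaining one?

A: It ends the series with a reaction energy in electronic energy between the minima at the two ends of the path at ωB97M-V/def2-TZVP//B3LYP-D3(BJ)/def2-SVP in the gas phase that comes to -13.6 kcal/mol.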